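The forecaster had before it only the drawn structures, the list of bonds that change, the level of theory and the medium; no energy, no length and no bond order of the calculation was available to it. The reactant is `C[CH2:3][C:7]1(N)[O:1][C:4]1(C)O`, a three-membered ring made of O1, C4 and C7. C7 carries the amino group and the ethyl group whose methylene carbon is C3. C4 carries a methyl group and a hydroxyl group. The product is `C[CH2:3][C:4](C)(O)[C:7](N)=[O:1]`, an open chain. Set side by side, the two drawings show that C3-C7 breaks, C4-O1 breaks and C4-C3 forms, while C7-O1 rises to a double bond. The four reacting atoms O1, C3, C4 and C7 form a ring of four at the transition state.

From these drawings the forecaster reasoned that C4 would take on cationic character as the ring opens. It thought that the methyl and hydroxyl groups on that carbon should support such a centre, and that the amino group on C7 should assist the new carbonyl group. The forecaster concluded that these helpers should keep the barrier down, but it expected a real cost because a carbon-carbon bond must be given up in a neutral molecule with no outside activation. The forecaster argued that opening the small ring and making an amide should leave the product much more stable than the reactant. It inferred that a step releasing so much energy should reach its transition state before the bonding changes are half done. The forecaster pictured C3 as a bridging carbon, and it expected the old bond to C7 to be stretched but clearly present. It expected the new bond to C4 to be the longer of the two, since the ring carbon-oxygen bond was thought to have loosened while the shift was only beginning.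

The geometry comes before the energies. The calculation places the saddle point at 1.65 Å for C3-C7 and 2.33 Å for C4-O1 and 2.37 Å for C4-C3 at the transition state. A word on definitions is needed for what comes next: the charges are IAO charges and the bond orders are of Wiberg's kind, in the IAO basis, at B3LYP-D3(BJ)/def2-SVP on the data set's geometries. For the bond to the ring oxygen and the bond that the ethyl group gives up, the bond order of C4-O1 at the transition state, 0.19, is smaller than that of C3-C7, 0.77. The calculation also gives C4-C3 with a bond order of 0.12 at the transition state and C7-O1 with a bond order of 1.24. Expressed as shares of each bond's change, C4-O1 stands at 85% of its change in bond order, and C3-C7 stands at 22% of its change in bond order. For the new carbon-carbon bond, C4-C3 stands at 12% of its change in bond order. Across the set, the three forming and breaking bonds have made 40% of their change in bond order on average. On the atoms of the opened bond the calculation finds a charge of 0.39 e on C4 and a charge of -0.73 e on O1.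

For the energies a convention is fixed: unless something else is named, an energy here is an electronic energy at B3LYP-D3/TZVP in the gas phase, and a barrier is counted from the reactant as the data set optimised it on its own. The RGD1 data set gives the energies, at B3LYP-D3/TZVP; ours, on the set's geometries, are the bond orders and charges, at B3LYP-D3(BJ)/def2-SVP; the set assigned the saddle point to this reaction with a trained classifier, and it reports no path followed from it at a DFT level. The data set lists this step in the opposite direction: the side told here as the reactant is the one that it lists as the product, and the barrier told here is counted from the data set's own energies of the saddle point and of that side. The calculation gives a 47.3 kcal/mol barrier in electronic energy at B3LYP-D3/TZVP in the gas phase (above the reactant as the data set optimised it on its own). For the balance of the two sides it gives a reaction energy of -33.8 kcal/mol in electronic energy at B3LYP-D3/TZVP in the gas phase (between the molecules of the two sides, each as the data set optimised it on its own). The way back faces a reverse barrier of 81.1 kcal/mol in electronic energy at B3LYP-D3/TZVP in the gas phase (above the product as the data set optimised it on its own).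

The verdicts can now be taken item by item. On the height of the barrier: the blind forecast of 38.0 kcal/mol for the barrier in electronic energy at B3LYP-D3/TZVP in the gas phase (above the reactant as the data set optimised it on its own) was 9.3 kcal/mol too low. On the position of the saddle point: the blind forecast that the transition state would be early holds: the transition state is early. On the bond that the ethyl group gives up: the blind forecast of 1.95 Å for C3-C7 at the transition state was 0.30 Å too long. On the bond that it makes: the forecast of 2.10 Å for C4-C3 was 0.27 Å too short.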